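`O=[C:6]1[CH2:5][CH:9]=[CH:2][C@H:1](C2CCCC2)[O:4]1>>O=[C:6]=[O:4].C1CCC(/[CH:1]=[CH:2]\[CH:9]=[CH2:5])C1`

`O=C(C(F)(F)F)[C@H:1]1[CH:2]=[CH:9][CH2:5][C:6](=O)[O:4]1>>O=[C:6]=[O:4].O=C(C(F)(F)F)/[CH:1]=[CH:2]\[CH:9]=[CH2:5]`

As drawn, from left to right, either reaction is a retro-hetero-Diels-Alder loss of carbon dioxide from a 3,6-dihydro-2-pyranone to a diene.

The ring is common to the cyclopentyl member and the trifluoroacetyl member: each reactant is a cyclic ester with a six-membered ring. Going round it, the ester carbon C6 bears the carbonyl oxygen outside the ring and is bonded to the methylene carbon C5; C5 is bonded to C9, C9 is double-bonded to C2, C2 is bonded to C1, and the ester oxygen O4 links C1 back to C6. In both members, C5-C6 breaks and C1-O4 breaks. C5-C9 rises to a double bond, C2-C1 rises to a double bond, O4-C6 rises to a double bond, and C9-C2 drops to a single bond. The one group that differs stands on C1, an atom of a breaking bond: in the cyclopentyl member it is a saturated carbon ring joined through one of its ring carbons, and in the trifluoroacetyl member a ketone carbonyl whose carbon is bonded to C1 and to a trifluoromethyl group. C6, O4 and the carbonyl oxygen on C6 leave as carbon dioxide in both members. The other product is a diene with a methylene end at C5 and the varied group at C1, the group and C9 drawn cis across C2-C1.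

The geometries come from B3LYP-D3(BJ)/def2-SVP for both levels; the two barriers have the same kind of zero: the reactant at its lowest located minimum; the barriers are given in electronic energy, in the gas phase; at 1.0 kcal/mol or less a gap counts as too close to call. The cyclopentyl member comes to a barrier of 50.7 kcal/mol at M06-2X/def2-TZVP, the trifluoroacetyl member to one of 52.2 kcal/mol; the cyclopentyl member's is the lower by 1.5 kcal/mol. At ωB97M-V/def2-TZVP, the cyclopentyl member has a barrier of 49.7 kcal/mol and the trifluoroacetyl member one of 50.6 kcal/mol; at 0.9 kcal/mol apart the two are too close to call. From M06-2X/def2-TZVP to ωB97M-V/def2-TZVP the cyclopentyl member's barrier moves by -1.0 kcal/mol and the trifluoroacetyl member's by -1.6 kcal/mol; with its sign, as the trifluoroacetyl member's barrier less the cyclopentyl member's, the gap reads +1.5 kcal/mol and then +0.9 kcal/mol: a move of 0.6 kcal/mol. With 387 pairs of 306 reactions of this class counted, 1.5 kcal/mol is the median size of a barrier's move and 0.2 kcal/mol that of a gap's; eight of ten gaps move by 0.4 kcal/mol or less; among the 255 pairs with a called gap at M06-2X/def2-TZVP the order is the same at ωB97M-V/def2-TZVP for 243, the other way round for none and too close to call for 12; the count takes in this pair too. When a further pair of the class is taken up, the gap at M06-2X/def2-TZVP stands for the gap at ωB97M-V/def2-TZVP, give or take 0.4 kcal/mol in eight cases of ten; the barriers themselves move at least twice as far: 1.5 kcal/mol in the median against 0.2 kcal/mol; these numbers are on the change of level alone, not on how true either level is. This pair's own move of the gap, 0.6 kcal/mol, lies beyond the 0.4 kcal/mol that covers eight cases of ten; the order of the two is called at M06-2X/def2-TZVP and too close to call at ωB97M-V/def2-TZVP.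

How often such an estimate holds was counted on some computed cases of the class; for further cases it may hold less often.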